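`CC[C:4](=O)[N:2](C)/[CH:7]=[N:6]/c1ccc(F)cc1`

I start with the atoms at the reacting centre. C4 is the carbonyl carbon of an acyl group, and it also carries an ethyl group. C4 sits on N2, and N2 carries a methyl group. N2 is joined to C7, a carbon with one hydrogen. C7 is double-bonded to N6, and N6 carries a fluorophenyl ring. I write the step down: `CC[C:4](=O)[N:2](C)/[CH:7]=[N:6]/c1ccc(F)cc1>>CC[C:4](=O)[N:6](c1ccc(F)cc1)/[CH:7]=[N:2]/C`.

As drawn, from left to right, this step is a 1,3-shift of an acyl group between the two nitrogens of an amidine.

Now I list what changes. C4-N6 forms. C4-N2 breaks. N2-C7 rises to a double bond. C7-N6 drops to a single bond. The methyl group stays on N2, and the fluorophenyl ring stays on N6.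

Next, the structures behind the energies. I take the saddle point and the minima on both sides as optimised at B3LYP-D3(BJ)/def2-SVP. The two other levels, ωB97X-D/def2-SVP and ωB97X-D/def2-TZVP, are single points on those structures. What does each of them do to the barrier? How high is the barrier at each level? And what is the reaction energy at each?

Here the level is B3LYP-D3(BJ)/def2-SVP in the gas phase, energies are told in electronic energy and a barrier is measured from the reactant at its lowest located minimum, save where something else is named. I change one functional for another and keep the basis set. Going from B3LYP-D3(BJ)/def2-SVP to ωB97X-D/def2-SVP//B3LYP-D3(BJ)/def2-SVP, in electronic energy in the gas phase, moves the barrier, counted from the reactant at its lowest located minimum, by 0.7 kcal/mol: the two values count as about the same. Now I take the change of basis set as well. Going from B3LYP-D3(BJ)/def2-SVP to ωB97X-D/def2-TZVP//B3LYP-D3(BJ)/def2-SVP, in electronic energy in the gas phase, raises the barrier, counted from the reactant at its lowest located minimum, by 1.4 kcal/mol.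

Now the barriers, in the same order. For the saddle point I write down a 37.9 kcal/mol barrier above the reactant at its lowest located minimum, in electronic energy at B3LYP-D3(BJ)/def2-SVP in the gas phase. Next I note a 38.6 kcal/mol barrier above the reactant at its lowest located minimum, in electronic energy at ωB97X-D/def2-SVP//B3LYP-D3(BJ)/def2-SVP in the gas phase. Then comes a 39.3 kcal/mol barrier above the reactant at its lowest located minimum, in electronic energy at ωB97X-D/def2-TZVP//B3LYP-D3(BJ)/def2-SVP in the gas phase.

I turn to the two ends of the path. The acyl group stands on N2 in the reactant and on N6 in the product. I start with a 3.8 kcal/mol reaction energy between the reactant and the product, each at its lowest located minimum, in electronic energy at B3LYP-D3(BJ)/def2-SVP in the gas phase. Next I note a 2.9 kcal/mol reaction energy between the reactant and the product, each at its lowest located minimum, in electronic energy at ωB97X-D/def2-SVP//B3LYP-D3(BJ)/def2-SVP in the gas phase. I finish with a 3.3 kcal/mol reaction energy between the reactant and the product, each at its lowest located minimum, in electronic energy at ωB97X-D/def2-TZVP//B3LYP-D3(BJ)/def2-SVP in the gas phase.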